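On the nitrone side of `C/[CH:2]=[N+:9](/C)[O-:5].CC(C)/[CH:8]=[CH:6]\C>>CC(C)[C@H:8]1[O:5][N:9](C)[C@H:2](C)[C@H:6]1C`, C2 carries a methyl group and a hydrogen, while N9 carries a second methyl group and O5, with the formal positive charge on N9 and the formal negative charge on O5. On the alkene side, C6 carries a methyl group and C8 an isopropyl group, and each of the two alkene carbons also keeps one hydrogen. Reading across the arrow, C2-C6 forms and O5-C8 forms, C6-C8 drops to a single bond and C2-N9 drops to a single bond. The product is a ring of five atoms with four carbon or nitrogen substituents around it.

As drawn, from left to right, this step is a 1,3-dipolar cycloaddition of a nitrone to an alkene.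

An alkene carrying alkyl groups alone should be electronically unbiased. The forecaster reasoned that alkyl groups on both partners would push the barrier above that of a simple terminal alkene. The forecaster reasoned that two single bonds made from two pi bonds would release energy, and that four substituents on the product ring would trim the driving force compared with a bare ring.

The saddle point of this path is endo, with methyl as the reference group, and its reacting atoms form a ring of five atoms. Any height needs a convention: unless something else is named, an energy here is an electronic energy at ωB97M-V/def2-TZVP on geometries from B3LYP-D3(BJ)/def2-SVP in the gas phase and a barrier is counted from the separated molecules. On that convention the saddle point stands at a 17.8 kcal/mol barrier in electronic energy above the separated molecules at ωB97M-V/def2-TZVP//B3LYP-D3(BJ)/def2-SVP in the gas phase. Concerning that height, the blind forecast of 18.0 kcal/mol for the barrier in electronic energy above the separated molecules at ωB97M-V/def2-TZVP//B3LYP-D3(BJ)/def2-SVP in the gas phase came out 0.2 kcal/mol too high, which counts as a hit.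

The separated molecules are one possible zero, and the complex of the two partners is a second. From there the climb comes out as a 22.6 kcal/mol barrier in electronic energy above the complex of the two partners at ωB97M-V/def2-TZVP//B3LYP-D3(BJ)/def2-SVP in the gas phase. The distance between the two zeros can also be stated directly: counted from the complex of the two partners the barrier in electronic energy at B3LYP-D3(BJ)/def2-SVP in the gas phase is 7.1 kcal/mol higher than counted from the separated molecules. Keep basis-set superposition in mind: with a double-zeta basis, partners that sit close use each other's basis functions, so the complex and the saddle point both come out a few kcal/mol too low relative to the separated molecules.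

The next thing to vary is the level, with the structures left as they are. On the geometries optimised at B3LYP-D3(BJ)/def2-SVP, the saddle point's and those of the minima on both sides, the barrier in electronic energy above the separated molecules in the gas phase comes to 11.5 kcal/mol at B3LYP-D3(BJ)/def2-SVP, 13.1 kcal/mol at M06-2X/6-31G(d), 17.5 kcal/mol at ωB97X-D/6-311+G(d,p) and 17.8 kcal/mol at ωB97M-V/def2-TZVP. Two of these values can also be read as shifts. Set against B3LYP-D3(BJ)/def2-SVP, M06-2X/6-31G(d)//B3LYP-D3(BJ)/def2-SVP raises the barrier, counted from the separated molecules, by 1.6 kcal/mol; both barriers are in electronic energy in the gas phase. Set against B3LYP-D3(BJ)/def2-SVP, ωB97X-D/6-311+G(d,p)//B3LYP-D3(BJ)/def2-SVP raises the barrier, counted from the separated molecules, by 6.0 kcal/mol; both barriers are in electronic energy in the gas phase.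

Last comes the medium, with four continuum treatments of the same saddle point. First, the barrier, counted from the separated molecules, rises by 1.9 kcal/mol on the way from the gas phase into a conductor-like polarizable continuum model of toluene, at B3LYP-D3(BJ)/def2-SVP, in electronic energy. Next, the barrier, counted from the separated molecules, rises by 2.9 kcal/mol on the way from the gas phase into the SMD (solvation model based on density) continuum model of toluene, at B3LYP-D3(BJ)/def2-SVP, in electronic energy. Then, the barrier, counted from the separated molecules, rises by 3.4 kcal/mol on the way from the gas phase into a conductor-like polarizable continuum model of acetonitrile, at B3LYP-D3(BJ)/def2-SVP, in electronic energy. Finally, the barrier, counted from the separated molecules, rises by 3.5 kcal/mol on the way from the gas phase into the SMD (solvation model based on density) continuum model of acetonitrile, at B3LYP-D3(BJ)/def2-SVP, in electronic energy.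

The path leads on to the product. The step shows a -22.6 kcal/mol reaction energy in electronic energy between the minima at the two ends of the path at B3LYP-D3(BJ)/def2-SVP in the gas phase. The step has a -29.1 kcal/mol reaction energy in electronic energy between the minima at the two ends of the path at ωB97M-V/def2-TZVP//B3LYP-D3(BJ)/def2-SVP in the gas phase. The calculation gives a -33.8 kcal/mol reaction energy in electronic energy between the separate, relaxed molecules of the two sides at ωB97M-V/def2-TZVP//B3LYP-D3(BJ)/def2-SVP in the gas phase. The blind forecast of -22.0 kcal/mol for the reaction energy in electronic energy between the separate, relaxed molecules of the two sides at ωB97M-V/def2-TZVP//B3LYP-D3(BJ)/def2-SVP in the gas phase came out 11.8 kcal/mol too high.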